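`C[C:6]1(C)[O:9][CH:5]=[C:4]1c1ccccc1>>C[C:6](C)=[C:4](c1ccccc1)[CH:5]=[O:9]`

`C[C:6]1(C)[O:9][CH:5]=[C:4]1C(=O)C(F)(F)F>>C[C:6](C)=[C:4](C(=O)C(F)(F)F)[CH:5]=[O:9]`

The two reactions shown share their class: either one, taken from left to right as drawn, is a four-electron ring opening of a 2H-oxete.

The phenyl member and the trifluoroacetyl member share the same core. The left-hand side of each is a four-membered ring of three carbons and one oxygen, with one double bond in the ring and two methyl groups on its saturated carbon. Going round the ring, O9 links C6, the carbon with the methyl groups, to C5, which carries one hydrogen; C5 is double-bonded to C4, and C4 is joined back to C6. The right-hand side of each is an open chain: C5 is now an aldehyde carbon with O9 as its carbonyl oxygen, and it is attached to C4, which is double-bonded to C6. In both reactions the O9-C6 bond breaks. O9-C5 rises to a double bond, C5-C4 drops to a single bond, and C4-C6 rises to a double bond.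

The one group that is changed is the substituent on C4: a phenyl group in the phenyl member, a trifluoroacetyl group in the trifluoroacetyl member. On both sides it stands directly on C4, an atom whose bonds change. On the left-hand side that places it on the ring; on the right-hand side, on the carbon that joins the aldehyde carbon C5 to C6. The trifluoroacetyl group is attached through its carbonyl carbon, with its three fluorines further off.

Lower means further towards the negative; at 1.0 kcal/mol or less apart, two reaction energies are too close to call; the structures of reactants and products were optimised once, at B3LYP-D3(BJ)/def2-SVP, and both levels use them; the reaction energies compared are electronic ones, for the gas phase; either member's reaction energy is a difference between the reactant and the product, each at its lowest located minimum: right-hand side less left-hand side.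

At B3LYP-D3(BJ)/def2-SVP the phenyl member shows a reaction energy of -19.2 kcal/mol, the trifluoroacetyl member one of -13.3 kcal/mol; the difference comes to 5.9 kcal/mol, and the lower value belongs to the phenyl member.

Taken at B3LYP-D3(BJ)/def2-TZVP, the reaction energy is -20.2 kcal/mol in the phenyl member's case and -13.0 kcal/mol in the trifluoroacetyl member's: a difference of 7.2 kcal/mol, and the phenyl member lies lower.

Run the trifluoroacetyl member's reaction forwards and the phenyl member's backwards, on paper: the energy of that exchange is the trifluoroacetyl member's reaction energy less the phenyl member's.

From B3LYP-D3(BJ)/def2-SVP to B3LYP-D3(BJ)/def2-TZVP, -1.0 kcal/mol is the shift of the phenyl member's reaction energy and +0.3 kcal/mol that of the trifluoroacetyl member's; the difference reads +5.9 kcal/mol at B3LYP-D3(BJ)/def2-SVP and +7.2 kcal/mol at B3LYP-D3(BJ)/def2-TZVP and so changes by 1.3 kcal/mol.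

In this class, where 368 pairs of 264 reactions are counted, signs aside, the median is 0.9 kcal/mol for a reaction energy's shift and 0.6 kcal/mol for a difference's change, and 1.2 kcal/mol bounds the change in eight pairs out of ten; ranking is possible at B3LYP-D3(BJ)/def2-SVP for 303 pairs: at B3LYP-D3(BJ)/def2-TZVP the ranking comes out the same in 286, opposite in none, too close to call in 17; that count includes this pair.

If the pair is a new one of this class, the difference at B3LYP-D3(BJ)/def2-SVP serves as the estimate at B3LYP-D3(BJ)/def2-TZVP, to within 1.2 kcal/mol eight times out of ten; in 286 of the 303 ranked pairs the lower member stays the same; single reaction energies are shifted more, but less than twice as much: 0.9 kcal/mol against 0.6 kcal/mol in the median; the 1.2 kcal/mol reflects how the differences scatter, not how accurate either level is.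

Held against that rule, this pair's difference changes by 1.3 kcal/mol, outside the rule's 1.2 kcal/mol; the phenyl member stays the lower member, at B3LYP-D3(BJ)/def2-SVP and at B3LYP-D3(BJ)/def2-TZVP.

How often such an estimate holds was counted on some computed cases of the class; for further cases it may hold less often.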